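Which of the two ways of adding `C/C=N/C` across the ends of the dipole `FC(F)C#[N+][S-]` has the lower barrier, and what distinguishes their two transition states?

Both paths start from the same two structures and differ in the way round that the partner meets the dipole. In labelled form the dipole is `FC(F)[C:2]#[N+:5][S-:8]`: a chain of C2, N5 and S8, with the difluoromethyl group on C2, a formal positive charge on N5 and a formal negative charge on S8. The partner is `C/[CH:4]=[N:3]/C`: a double bond C4-N3, with a methyl group on each of its two atoms. The ends of the dipole are C2 and S8, the partner offers C4 and N3, and each end of the dipole takes one atom of the partner. That leaves two pairings.

One pairing is drawn as `FC(F)[C:2]#[N+:5][S-:8].C/[CH:4]=[N:3]/C>>C[C@H:4]1[C:2](C(F)F)=[N:5][S:8][N:3]1C`: C4 binds to C2 and N3 binds to S8, and C2-C4 and S8-N3 are the two bonds that form. This is the carbon to dipole carbon path. The carbon to dipole carbon path: this way round is one of two ways in which these two partners could add; calculation alone does not settle which way such partners take in an experiment. The other pairing is drawn as `FC(F)[C:2]#[N+:5][S-:8].C/[CH:4]=[N:3]/C>>C[C@@H:4]1[S:8][N:5]=[C:2](C(F)F)[N:3]1C`: N3 binds to C2 and C4 binds to S8, and C2-N3 and S8-C4 are the two bonds that form. This is the carbon to dipole sulfur path.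

Each drawn product is a five-membered ring with one sulfur and two nitrogen atoms. On both paths C2-N5, drawn triple in the dipole, is drawn double in the product, and C4-N3 drops to a single bond. In the ring of the carbon to dipole carbon path S8 stands between N5 and N3; in the ring of the carbon to dipole sulfur path S8 stands between N5 and C4.

How far have the new bonds come at each transition state, how high is each barrier, and how do the charges at the two transition states compare? Throughout, by bond order is meant the Wiberg bond order in the IAO basis, by charge the IAO charge, at B3LYP-D3(BJ)/def2-SVP.

Turning to the transition states, the transition state is early in both paths. C2-C4 has covered 35% of the way to its product bond order at the transition state of the carbon to dipole carbon path, and S8-N3 has covered 27% of the way to its product bond order. On the other side of the fork, C2-N3 has covered 26% of the way to its product bond order at the transition state of the carbon to dipole sulfur path, and S8-C4 has covered 13% of the way to its product bond order.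

For the heights of the two barriers, energies are given in electronic energy at ωB97M-V/def2-TZVP//B3LYP-D3(BJ)/def2-SVP in the gas phase, unless something else is named, and a barrier is counted from the separated molecules. Going from the carbon to dipole sulfur path to the carbon to dipole carbon path raises the barrier in electronic energy above the separated molecules at ωB97M-V/def2-TZVP//B3LYP-D3(BJ)/def2-SVP in the gas phase by 13.0 kcal/mol, from -0.4 kcal/mol to 12.6 kcal/mol. The carbon to dipole sulfur path is favoured over the carbon to dipole carbon path, of the paths computed. For the same two transition states, the barrier in electronic energy above the separated molecules at B3LYP-D3(BJ)/def2-SVP in the gas phase on the carbon to dipole sulfur path, -4.3 kcal/mol, is lower than that on the carbon to dipole carbon path, 6.7 kcal/mol. Now the products of the two paths: the reaction energy in electronic energy between the separate, relaxed molecules of the two sides at ωB97M-V/def2-TZVP//B3LYP-D3(BJ)/def2-SVP in the gas phase on the carbon to dipole carbon path, -46.2 kcal/mol, is higher than that on the carbon to dipole sulfur path, -55.5 kcal/mol.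

Charges at the two transition states come next, beginning with the carbon end of the dipole, where the charge on C2 at the transition state of the carbon to dipole sulfur path, 0.10 e, is more positive than that at the transition state of the carbon to dipole carbon path, 0.03 e. The atoms of the partner carry 0.01 e on C4 at the transition state of the carbon to dipole carbon path and -0.27 e on N3. The same two atoms carry 0.06 e on C4 at the transition state of the carbon to dipole sulfur path and -0.23 e on N3. At the sulfur end of the dipole, the charge on S8 at the transition state of the carbon to dipole sulfur path, -0.11 e, is more negative than that at the transition state of the carbon to dipole carbon path, 0.14 e.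

Does the charge on S8 go along with the barrier in this pair?

In this pair the lower barrier in electronic energy above the separated molecules at ωB97M-V/def2-TZVP//B3LYP-D3(BJ)/def2-SVP in the gas phase goes with the more negative charge on S8 at the transition state.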